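Which bonds are new and which are gone in the step `CC(=O)[N-:1]/[N+:8](C)=[N:4]/C.C[C:9](CC#N)=[CH2:6]>>CC(=O)[N:1]1[N:8](C)[N:4](C)[CH2:6][C@:9]1(C)CC#N`?

On the left, N1 carries an acetyl group and a formal negative charge, N8 carries a methyl group and a formal positive charge, and N4 carries a methyl group; N8 is joined to N1 by a single bond and to N4 by a double bond. In the second molecule C6 is a methylene end, doubly bonded to C9, and C9 carries a methyl group and a cyanomethyl group. As drawn, from left to right, this step is a 1,3-dipolar cycloaddition of an azimine to an alkene.

On the product side N4-C6 forms and N1-C9 forms, two new bonds. N4-N8 drops to a single bond, and C6-C9 drops to a single bond. The product is one neutral molecule, drawn with no formal charges. Its ring has five members, in the sequence N1, N8, N4, C6, C9. C9 is a stereocentre in the product, bonded to N1, C6, its methyl group and its cyanomethyl group, and the drawing gives it one defined configuration.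

The comparison is of electronic energies in the gas phase; reaction energies are differences between the separate, relaxed molecules of the two sides; both levels are run on one set of geometries, from B3LYP-D3(BJ)/def2-SVP. The reaction energy of this step is -44.6 kcal/mol at M06-2X/def2-TZVP, -46.6 kcal/mol at ωB97M-V/def2-TZVP: the reaction energy shifts by -2.0 kcal/mol. In this class, with 232 steps counted, the median shift is -2.1 kcal/mol and eight of ten fall between -2.6 kcal/mol and -1.2 kcal/mol; this step, one of those counted, lies inside that span. With a further step of this class in hand, the reaction energy at ωB97M-V/def2-TZVP is estimated as the one at M06-2X/def2-TZVP less 2.1 kcal/mol, give or take 0.9 kcal/mol, that span's farthest reach from its median; that margin is on the change of level alone. For this step the rule yields -44.6 kcal/mol less 2.1 kcal/mol, that is -46.7 kcal/mol, where ωB97M-V/def2-TZVP gives -46.6 kcal/mol; the difference, 0.1 kcal/mol, is inside the margin.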